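`C[C:3](N)=[O:1].[H]/N=[CH:5]/[CH2:7]N`

Which of the bonds C7-C3, C5-O1, C7-C5 and C3-O1 have to be made and which broken in `C[C:3](N)=[O:1].[H]/N=[CH:5]/[CH2:7]N>>[H]/N=[CH:5]/[O:1][C:3](C)(N)[CH2:7]N`, and what barrier does the calculation give for this step in two kinds of calculation?

What changes in this step is this: a carbon-carbon bond forms, a carbon-oxygen bond forms, a carbon-carbon bond breaks and a carbon-oxygen double bond becomes a single bond; the class of this step holds steps that start from two molecules, taken from a public data set and computed anew, that share one pattern of such changes with it. The sorting looks at the changing bonds and at which of them share an atom, at nothing beyond in the molecules; the members hold up to 10 non-hydrogen atoms.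

C7-C3 and C5-O1 are the new bonds, C7-C5 breaks, and C3-O1 drops to a single bond. Acetamide, `C[C:3](N)=[O:1]`, holds the carbonyl carbon C3, which is doubly bonded to O1 and carries a methyl group and an amino group. The second molecule, `[H]/N=[CH:5]/[CH2:7]N`, is an open-chain imine. Its imine carbon C5 carries one hydrogen and a double bond to a nitrogen that has one hydrogen of its own. C5 is joined to the methylene carbon C7, and C7 bears a primary amino group. The step hands C7 from C5 over to C3, and O1 takes the place of C7 on C5. At the saddle point C3, O1, C5 and C7 form a ring of four atoms. New in the product, `[H]/N=[CH:5]/[O:1][C:3](C)(N)[CH2:7]N`, is the oxygen link from C3 to C5. C3 now bears four single bonds, to the methyl carbon, the amino nitrogen, O1 and C7, and C5 bears its hydrogen, the imine nitrogen and O1.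

Geometries from B3LYP-D3(BJ)/def2-SVP; on them electronic energies in the gas phase, barriers from the separated molecules. Between M06-2X/def2-TZVP and ωB97M-V/def2-TZVP this step's barrier moves by +1.2 kcal/mol: from 82.5 kcal/mol to 83.7 kcal/mol. In its class, 73 steps computed alike, the same change comes to +0.9 kcal/mol in the median and to between -0.5 kcal/mol and +1.5 kcal/mol in eight of ten: this step lies inside that span. Here the allowance outweighs the class's median move, +0.9 kcal/mol; for a next step computed alike expect the barrier at ωB97M-V/def2-TZVP within 1.4 kcal/mol of its barrier at M06-2X/def2-TZVP plus the class's median: of the steps counted, eight of ten or more bear that out. With nothing added this step's barriers at M06-2X/def2-TZVP and at ωB97M-V/def2-TZVP lie 1.2 kcal/mol apart; with the median added the sum reads 83.4 kcal/mol and misses by 0.3 kcal/mol: within the allowance. The 73 steps counted include this step.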